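`O=[C:4]([N:6]=[N+:2]=[N-:3])[CH2:7]COc1ccccc1>>[N:3]#[N:2].O=[C:4]=[N:6][CH2:7]COc1ccccc1`

`CCOC(=O)C[CH2:7][C:4](=O)[N:6]=[N+:2]=[N-:3]>>CCOC(=O)C[CH2:7][N:6]=[C:4]=O.[N:2]#[N:3]`

The pair shown is made of two reactions of a single class: from left to right as drawn, a Curtius rearrangement each time.

In both reactions the reacting end is the same: a carbonyl carbon, C4, is bonded to the azide chain N6, N2, N3 and to the methylene carbon C7. The left-hand side of the phenoxy member and of the ethoxycarbonyl member holds one molecule, an acyl azide. The right-hand side of each holds two, an isocyanate and dinitrogen, the latter made of N2 and N3. The changes between the two sides are the same in both members. C7-N6 forms, a new bond between the methylene carbon and the nitrogen. C7-C4 breaks, and N6-N2 breaks. C4-N6 rises to a double bond, and N2-N3 is a triple bond on the right-hand side. The one group that is changed stands on the unlabelled carbon bonded to C7: a phenoxy group, attached through its oxygen, in the phenoxy member, and an ethoxycarbonyl group, attached through its carbonyl carbon, in the ethoxycarbonyl member. It holds that place on both sides of each reaction, next to C7, one of the atoms whose bonds change, and on no such atom itself.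

What is compared throughout is the electronic reaction energy in the gas phase; a difference of 1.0 kcal/mol or less is too close to call; above that, the lower reaction energy is the more negative or less positive one; both reaction energies are defined alike: the difference between the separate, relaxed molecules of the two sides, with the left-hand side subtracted; reactants and products keep the structures optimised at B3LYP-D3(BJ)/def2-SVP, at whichever level their energy is computed.

At M06-2X/def2-TZVP the phenoxy member shows a reaction energy of -54.2 kcal/mol, the ethoxycarbonyl member one of -50.4 kcal/mol; the phenoxy member's reaction energy is the lower of the two, by 3.8 kcal/mol.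

At ωB97M-V/def2-TZVP, -54.4 kcal/mol is computed as the reaction energy of the phenoxy member, -50.8 kcal/mol as that of the ethoxycarbonyl member; the difference comes to 3.6 kcal/mol, and the lower value belongs to the phenoxy member.

On paper, the ethoxycarbonyl member's reaction forwards and the phenoxy member's backwards add up to an exchange, whose energy is the ethoxycarbonyl member's reaction energy less the phenoxy member's.

Putting ωB97M-V/def2-TZVP in place of M06-2X/def2-TZVP shifts the phenoxy member's reaction energy by -0.2 kcal/mol and the ethoxycarbonyl member's by -0.4 kcal/mol; with its sign, the difference is +3.8 kcal/mol before and +3.6 kcal/mol after the change, 0.2 kcal/mol apart.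

For this class the count runs over 297 pairs, which draw on 203 reactions: the median sizes are 0.2 kcal/mol for the shift of a reaction energy and 0.1 kcal/mol for the change of a difference; in eight pairs out of ten the change stays at 0.3 kcal/mol or less; a lower member can be named at M06-2X/def2-TZVP in 143 pairs: at ωB97M-V/def2-TZVP the same member is lower in 138, the other in none, and the call is too close in 5; this pair was itself counted.

If the pair is a new one of this class, the difference at M06-2X/def2-TZVP serves as the estimate at ωB97M-V/def2-TZVP, to within 0.3 kcal/mol eight times out of ten; in 138 of the 143 ranked pairs the lower member stays the same; one reaction energy alone shifts by 0.2 kcal/mol in the median, at least double the 0.1 kcal/mol of a difference; the 0.3 kcal/mol reflects how the differences scatter, not how accurate either level is.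

The rule, applied to this pair, misses by 0.2 kcal/mol, within the 0.3 kcal/mol allowed; the ranking is the same both times: the phenoxy member lies lower at M06-2X/def2-TZVP and at ωB97M-V/def2-TZVP.

How often such an estimate holds was counted on some computed cases of the class; for further cases it may hold less often.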